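What could the forecaster see, and what could it not? The forecaster saw the structures and the bonds that change; it saw no number of the calculation. The step as drawn runs `C[C:6]#[N+:1][CH2-:3].C[C:8](C)=[CH:5]C(F)(F)F>>C[C:6]1=[N:1][CH2:3][C:8](C)(C)[C@@H:5]1C(F)(F)F`. As drawn, from left to right, this step is a 1,3-dipolar cycloaddition of a nitrile ylide to an alkene. Partner A is `[CH2-:3][N+:1]#[C:6]C`, which bears N1, C3 and C6, and partner B is `C[C:8](C)=[CH:5]C(F)(F)F`, which bears C5 and C8. Two bonds form, C6-C5 and C3-C8. The product is a five-membered ring that holds one nitrogen atom. The trifluoromethyl group stands on C5, two methyl groups stand on C8, and C6 carries one methyl group.

What should be expected from these drawings alone? The forecaster reasoned that the filled orbital of partner A would interact with the empty orbital of partner B. It reasoned that the trifluoromethyl group should polarise the double bond and place the larger empty lobe on C8. The forecaster expected C3-C8 to be the shorter contact at the transition state. It expected C6-C5 to be the longer one, since the two methyl groups at C8 should push partner A away, but that reasoning is mistaken: crowding at C8 would tend to lengthen C3-C8 instead. On the height of the barrier, the two methyl groups and the limited pull of the trifluoromethyl group should lift it somewhat, and the forecaster thought the reactivity of the ylide would hold it down. The forecaster concluded that a strongly exothermic step should reach its transition state early, with both forming bonds still long.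

Each of these claims needs its own test. Does a saddle point join the two sides at all? The optimised structure has a single imaginary frequency of 290i cm-1, and the path runs in one stage. How does that mode divide its motion between the two contacts? C6-C5 makes up 28% of the stretching of the two forming bonds in the imaginary mode, and C3-C8 makes up 72% of the stretching of the two forming bonds in the imaginary mode.

Now the distances, one contact at a time. How far apart are C6 and C5 at the saddle point? The calculation has C6-C5 measuring 2.45 Å at the transition state. The forecast of 2.75 Å for C6-C5 was 0.30 Å too long. And C3 and C8? Here the geometry has C3-C8 measuring 2.52 Å. The forecast of 2.25 Å for C3-C8 was 0.27 Å too short. A yardstick is needed for these distances, and the ring supplies one: the finished molecule has C6-C5 measuring 1.54 Å at the product end of the path and C3-C8 measuring 1.55 Å.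

A distance alone does not say how much bond exists. Bond orders are Wiberg bond orders in the IAO basis and charges are IAO charges, at B3LYP-D3(BJ)/def2-SVP. For the forming contacts, the saddle point has C6-C5 with a bond order of 0.20 at the transition state and C3-C8 with a bond order of 0.23. Other bonds belong to the same question, C5-C8 in partner B and C3-N1 in partner A. The same structure has C5-C8 with a bond order of 1.61 and C3-N1 with a bond order of 1.42. What share of the whole change do the forming bonds reach? On average the two forming bonds stand at 22% of their change in bond order. At the transition state, C3-C8 and C6-C5 are about equally far along, and the calculation assigns a synchronicity of 0.92 at the transition state. On the position of the transition state, the blind forecast that the transition state would be early holds: the transition state is early.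

That leaves the energies, and they need a stated convention. The setting, unless another is named: electronic energy, ωB97M-V/def2-TZVP//B3LYP-D3(BJ)/def2-SVP, the gas phase, with a barrier measured from the separated molecules. What does it cost to bend each molecule into its saddle-point shape? The electronic distortion energy of partner A at B3LYP-D3(BJ)/def2-SVP in the gas phase, 10.5 kcal/mol, is larger than that of partner B, 6.2 kcal/mol. And what do the two bent molecules do to each other? The calculation has an electronic interaction energy of -15.9 kcal/mol between the two distorted partners at the transition state at B3LYP-D3(BJ)/def2-SVP in the gas phase. How much energy separates the two ends of the step? Between them lies a -77.4 kcal/mol reaction energy at ωB97M-V/def2-TZVP//B3LYP-D3(BJ)/def2-SVP in the gas phase, in electronic energy, between the separate, relaxed molecules of the two sides.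

One question remains: how high is the pass itself? On the geometries optimised at B3LYP-D3(BJ)/def2-SVP, the saddle point's and those of the minima on both sides, the barrier in electronic energy above the separated molecules in the gas phase comes to 8.5 kcal/mol at B3LYP/6-31G(d), 4.8 kcal/mol at M06-2X/def2-TZVP and 4.9 kcal/mol at ωB97M-V/def2-TZVP. The blind forecast of 11.0 kcal/mol for the barrier in electronic energy above the separated molecules at ωB97M-V/def2-TZVP//B3LYP-D3(BJ)/def2-SVP in the gas phase was 6.1 kcal/mol too high.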